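The bonds to make in `Br[C:7]#[N+:9][O-:8].O=C1C=CC(=O)N1C[CH:6]=[CH2:4]>>O=C1C=CC(=O)N1C[C@H:6]1[O:8][N:9]=[C:7](Br)[CH2:4]1` are C7-C4 and O8-C6. Nothing comes apart outright as drawn: the two bonds that give ground are C7-N9, which drops from a triple bond to a double bond, and C4-C6, which drops to a single bond.

As a synthetic chemist I start by sorting out the two partners. On the left stands a nitrile oxide: a chain of bromine, C7, N9 and O8, with a triple bond between C7 and N9, a formal plus on N9 and a formal minus on O8. Its partner is a maleimide whose ring nitrogen carries an allyl group. That molecule holds two carbon-carbon double bonds: one in the five-membered imide ring, between the two carbonyl groups, and one at the end of the allyl arm, between C6 and C4. C4 is the terminal methylene end, and C6 is the inner carbon, joined to the methylene group on the ring nitrogen.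

The product as drawn tells us which double bond reacts. The one in the imide ring comes through untouched, and the allyl double bond is the one consumed. C7 ends up on the terminal carbon C4, and O8 ends up on the inner carbon C6.

Now walk round the new ring: C6, O8, N9, C7, C4 and back to C6. That makes a five-membered ring with oxygen and nitrogen side by side, a double bond between C7 and N9, and the bromine still on C7. The formal charges on N9 and O8 are gone, and the product is neutral as drawn. C6 now carries a hydrogen, O8, C4 and the methylene arm to the maleimide nitrogen, so it is a stereocentre, drawn as one hand. At the saddle point the reacting atoms form a ring of five atoms: C7, N9, O8, C6 and C4.

No structure was relaxed in a solvent: each number there rests on single points at the gas-phase geometries and is set against the gas phase; energies are electronic, at B3LYP-D3(BJ)/def2-SVP, the barrier counted from the complex of the two partners; 0.5 kcal/mol or less counts as about the same. In the calculation, making C7-C4 and O8-C6 takes a barrier of 11.0 kcal/mol in the gas phase. The conductor-like model raises the barrier by 0.1 kcal/mol in acetonitrile and raises it by 0.1 kcal/mol in toluene: both count as about the same as in the gas phase. SMD lowers the barrier by 0.5 kcal/mol in acetonitrile and lowers it by 0.1 kcal/mol in toluene: both count as about the same as in the gas phase. Between the conductor-like model and SMD the barrier differs most for acetonitrile: by 0.6 kcal/mol, SMD's being the lower. The charges are IAO charges. The labelled atoms are C7, N9 and O8 of the nitrile oxide and C4 and C6 of the allyl double bond, where C7-C4 and O8-C6 form, C7-N9 drops to a double bond and C4-C6 drops to a single bond. The labelled atoms bear 0.22 e less charge, whatever its sign, at the transition state than at the reactant end of the path. Of every 100 steps computed alike whose labelled atoms bear over 0.10 e less charge, signs aside, at the transition state, acetonitrile in the conductor-like model lowers the barrier in 31, leaves it about the same in 36 and raises it in 33: this step is one of the 36 with about the same barrier; in SMD acetonitrile leaves this step's barrier about the same.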